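Notes to self, one step. Reading the left side of `O=[C:6]1[CH2:7][CH:9]=[C:1](c2ncco2)[C@H:3](c2ccccc2)[O:4]1>>O=[C:6]=[O:4].c1ccc(/[CH:3]=[C:1](\c2ncco2)[CH:9]=[CH2:7])cc1`, C3 carries a phenyl group and one hydrogen, is a stereocentre, and is bonded to the ring oxygen O4. Next door, C1 carries an oxazole ring, joined through the carbon between that ring's nitrogen and oxygen. C1 is double-bonded to C9, which has one hydrogen and no other group. C7 is a methylene group between C9 and the carbonyl carbon C6, and C6 is bonded to O4, which closes the lactone. The ring has six members: O4, C6, C7, C9, C1 and C3.

Now the right side. C6 leaves with both of its oxygens as carbon dioxide, and C7-C6 and C3-O4 break. O4-C6 rises to a double bond. The four carbons C3, C1, C9 and C7 stay behind as a chain. In that chain C1-C3 rises to a double bond, C7-C9 rises to a double bond, and C9-C1 drops to a single bond. The product is a diene with a methylene end at C7, and C3 is now an alkene carbon, no longer a stereocentre. As drawn, the phenyl group on C3 stands cis to the oxazole ring on C1. Two bonds break, and every bond of the ring changes in this one step.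

How high is the barrier to this loss of carbon dioxide?

Energies are electronic, at B3LYP-D3(BJ)/def2-SVP; the barrier is counted from the minimum at the reactant end of the path; each number in a solvent rests on single points at the gas-phase geometries and is set against the gas phase; 0.5 kcal/mol or less counts as about the same. The calculation finds a barrier of 35.3 kcal/mol in the gas phase. In the conductor-like model acetonitrile lowers the barrier by 4.3 kcal/mol and toluene lowers it by 2.2 kcal/mol. The carbonyl oxygen on C6 stays on that carbon from the lactone through to carbon dioxide. In SMD acetonitrile lowers the barrier by 3.6 kcal/mol and toluene lowers it by 1.6 kcal/mol. Between the conductor-like model and SMD the barrier differs most for acetonitrile: by 0.7 kcal/mol, SMD's being the higher. On the product side C3 keeps its phenyl group and C1 keeps the oxazole ring. The charges are IAO charges. The labelled atoms are the six ring atoms of the lactone as drawn, O4, C6, C7, C9, C1 and C3, and at them C7-C6 and C3-O4 break, C7-C9, C1-C3 and O4-C6 rise to double bonds, and C9-C1 drops to a single bond. Signs aside, the labelled atoms bear about as much charge at the transition state as at the reactant end of the path. Of every 100 steps computed alike whose labelled atoms bear about as much charge, signs aside, at the transition state, acetonitrile in the conductor-like model lowers the barrier in 54, leaves it about the same in 33 and raises it in 13: this step is one of the 54 with the lower barrier; in SMD acetonitrile lowers this step's barrier.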